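This case sets two computed reaction steps next to each other, drawn in full as `[H]/[N:12]=[C:9](\C)[C:14](N)=[CH2:6].[CH4:11]>>C/[C:9]([NH2:12])=[C:14](\N)[CH2:6][CH3:11]` and `C[C:2](C)=[CH2:1].N[NH:10][CH:7]=O>>C[C:2](C)([CH:7]=O)[CH2:1][NH:10]N`. The drawings have no molecule in common, and the discussion keeps to what can be read from the structures and to what the calculation returns for them.

The first reaction brings methane, `[CH4:11]`, to a short unsaturated chain, `[H]/[N:12]=[C:9](\C)[C:14](N)=[CH2:6]`, which has an imine at one end and a methylene group at the other. Along that chain, N12 carries a hydrogen and is doubly bonded to C9; C9 carries a methyl group and is joined to C14; C14 carries an amino group and is doubly bonded to the methylene carbon C6. The atoms N12, C9, C14 and C6 thus make up a conjugated unit of four atoms with a double bond at each end. Methane contributes its carbon C11 and one of its hydrogens, H11.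

C11-H11 breaks. C6-C11 forms at the methylene end of the chain, and N12-H11 forms at the nitrogen end, which places the two atoms of the broken bond at opposite ends of the conjugated unit. Within the chain, C9-N12 drops to a single bond, C14-C9 rises to a double bond and C6-C14 drops to a single bond. At the transition state the reacting atoms N12, C9, C14, C6, C11 and H11 form a ring of six atoms. The product is a diamine built on a carbon-carbon double bond between C9 and C14. C9 bears the methyl group and the amino group made from N12, which now has two hydrogens. C14 bears the amino group it began with and an ethyl group made of C6 and C11.

Each barrier is counted from the separated molecules; all stand at ωB97M-V/def2-TZVP on geometries from B3LYP-D3(BJ)/def2-SVP in the gas phase.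

Temperature 298.15 K; zero-point and thermal terms from a frequency calculation at B3LYP-D3(BJ)/def2-SVP.

The first reaction's barrier in kcal/mol: electronic energy 60.2; with zero-point energy 59.1; enthalpy 58.2; free energy (harmonic, 1 atm) 68.2; free energy (low modes after Grimme, 1 M) 66.3.

The second reaction starts from an alkene, `C[C:2](C)=[CH2:1]`, and a hydrazine that bears a formyl group, `N[NH:10][CH:7]=O`. The alkene has its double bond between the methylene carbon C1 and C2, and C2 carries two methyl groups. In the hydrazine, N10 carries a hydrogen, an amino group and the formyl group, whose carbon is C7.

N10-C7 breaks, which detaches the formyl group from the nitrogen. C2-C7 forms at the inner alkene carbon, and C1-N10 forms at the methylene carbon. C2-C1 drops to a single bond. At the transition state the reacting atoms C1, C2, C7 and N10 form a ring of four atoms. The formyl group keeps its carbon-oxygen double bond, and the nitrogen-nitrogen bond of the hydrazine comes through intact. In the product C2 carries four carbon groups: the two methyl groups, the formyl carbon C7 and the methylene carbon C1. C1 is joined through N10 to the terminal amino group.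

The second reaction's barrier in kcal/mol: electronic energy 56.4; with zero-point energy 57.6; enthalpy 56.6; free energy (harmonic, 1 atm) 70.2; free energy (low modes after Grimme, 1 M) 68.4.

At 298.15 K a move of the standard state from 1 atm to 1 M takes 1.9 kcal/mol (RT ln 24.46) off both free-energy barriers: two molecules become one saddle point in each reaction.

What is left of the last step once the standard state is set aside, 0.0 in the first reaction and +0.1 kcal/mol in the second, is the low modes' treatment after Grimme.

Both drawings begin with a carbon-carbon double bond that ends in a methylene group. In each drawing two new bonds form and one bond breaks, and one of the new bonds joins carbon to carbon. In each, the two atoms of the broken bond go to the two ends of an unsaturated unit. That unit has four atoms in the first reaction and two atoms in the second. The broken bond joins carbon to hydrogen in the first reaction and nitrogen to carbon in the second. The reacting nitrogen belongs to the unsaturated chain in the first reaction and to the bond that breaks in the second. The products also part ways: the first reaction ends with a carbon-carbon double bond in a new place, and the second ends with a carbon-carbon single bond where its double bond stood, beside a formyl group on a carbon that bears four carbon groups.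

Side by side, in the first reaction a hydrogen is among the atoms whose bonds form or break, in the second reaction none is; both start from two molecules and end as one; the two are paired because their electronic barriers lie within 5.0 kcal/mol, their heavy atoms within three, they share no molecule and are not of one class.

The first reaction's barrier is the higher by 3.8 kcal/mol in electronic energy and the lower by 2.1 kcal/mol in free energy (low modes after Grimme, 1 M): the two have changed places.

Zero-point energy changes the first reaction's barrier less the second's by -2.3, the step to enthalpy by +0.1, the step to free energy by -3.6 and the last step by -0.1 kcal/mol; a plus raises the first reaction's barrier against the second's.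

Of the four steps the step to free energy moves the gap most; in 42 of every 100 pairs of this kind (a hydrogen at the changing bonds in one reaction alone; both from two molecules to one) chosen as this one is, computed alike, in which one step leads at all, the same step leads.

Going from enthalpy to free energy (harmonic, 1 atm) moves the second reaction's barrier by +13.6 and the first reaction's by +10.0 kcal/mol: the second reaction's step is the higher by 3.6 kcal/mol.

Of the first reaction's step of +10.0 kcal/mol from enthalpy to free energy (harmonic, 1 atm), translation gives +10.1, rotation +2.6, the vibrations -2.7 kcal/mol.

The second reaction: translation +10.7, rotation +5.5, vibrations -2.6 kcal/mol: together the step of +13.6 kcal/mol from enthalpy to free energy (harmonic, 1 atm).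

The gap between the two steps comes from the motion of whole molecules (translation and rotation): 3.5 kcal/mol; in the vibrations the two steps differ by no more than 0.5 kcal/mol; the larger of the two differences comes from the motion of whole molecules in 82 of 100 pairs of this kind in which this step leads.

As in 67 of 100 pairs of this kind, the reaction with a hydrogen among the atoms whose bonds form or break has the lower zero-point step; this share is counted over all pairs of the kind, and asks only which zero-point step is the lower.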